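`C[C:2]#[N+:5][CH-:1][C:6](Oc1ccccc1)=[CH2:3]`

One group changes between the two structures, the one on C6: `[CH2:3]=[C:6]([CH-:1][N+:5]#[C:2]C)Oc1ccccc1` carries phenoxy there, and `[CH2:3]=[C:6]([CH-:1][N+:5]#[C:2]C)N(C)C(C)=O` carries acetyl(methyl)amino. Phenoxy joins C6 through oxygen, acetyl(methyl)amino through nitrogen. The rest of the chain is shared: the methylene end C3 is double-bonded to C6, C6 is joined to C1, which bears the formal negative charge, and C1 is joined to N5, which bears the formal positive charge and is triple-bonded to C2, and C2 carries a methyl group.

The two reactions as drawn are `C[C:2]#[N+:5][CH-:1][C:6](Oc1ccccc1)=[CH2:3]>>C[C:2]1=[N:5][CH:1]=[C:6](Oc2ccccc2)[CH2:3]1` and `CC(=O)N(C)[C:6](=[CH2:3])[CH-:1][N+:5]#[C:2]C>>CC(=O)N(C)[C:6]1=[CH:1][N:5]=[C:2](C)[CH2:3]1`. Each product holds a five-membered ring. C2-C3 forms, C1-C6 rises to a double bond and C6-C3 drops to a single bond.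

Where does the varied group sit relative to all this? C6 is at neither end of the new bond. It stands next to C3, one of those ends, and both of its bonds in the chain change. Three questions are open. How high is the barrier with each group in place? What charge sits at each end of the new bond at the transition state? Where does each step end?

Now the barrier. What follows is electronic energy at ωB97M-V/def2-TZVP on geometries from B3LYP-D3(BJ)/def2-SVP in the gas phase wherever nothing else is named, with each barrier counted from the reactant at its lowest located minimum. In the calculation, going from the phenoxy member to the acetyl(methyl)amino member lowers the barrier in electronic energy above the reactant at its lowest located minimum at ωB97M-V/def2-TZVP//B3LYP-D3(BJ)/def2-SVP in the gas phase by 2.9 kcal/mol, from 11.4 kcal/mol to 8.5 kcal/mol.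

Where on the path does each saddle point stand? Bond orders are Wiberg bond orders in the IAO basis and charges are IAO charges, at B3LYP-D3(BJ)/def2-SVP. For the two members, the transition state is early in both members.

The group stands next to C3. The bond to ask about is C2-C3, beginning at the end beside the group. What charge does C3 carry? At this atom, the charge on C3 at the transition state of the acetyl(methyl)amino member, -0.37 e, is more positive than that at the transition state of the phenoxy member, -0.40 e.

And the other end of the new bond, C2, which is joined to N5? There, the charge on C2 at the transition state of the phenoxy member, 0.07 e, and that at the transition state of the acetyl(methyl)amino member, 0.06 e, are about the same.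

Where does each step end? Both products have C2-N5 as a double bond on one side of the ring and C1-C6 as a double bond on the other. For these two closed rings, the reaction energy in electronic energy between the separate, relaxed molecules of the two sides at ωB97M-V/def2-TZVP//B3LYP-D3(BJ)/def2-SVP in the gas phase for the acetyl(methyl)amino member, -52.1 kcal/mol, is lower than that for the phenoxy member, -47.1 kcal/mol.

Finally, the two barriers stand side by side once more, now with the energies from the geometry calculations: the barrier in electronic energy above the reactant at its lowest located minimum at B3LYP-D3(BJ)/def2-SVP in the gas phase for the phenoxy member, 13.6 kcal/mol, is higher than that for the acetyl(methyl)amino member, 11.1 kcal/mol.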